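`C/[N:1]=[C:8](\c1ccc(C#N)cc1)[O:6][C:2](C)=O>>C[N:1]([C:8](c1ccc(C#N)cc1)=[O:6])[C:2](C)=O`

`C/[N:1]=[C:8](\C1CC1)[O:6][C:2](C)=O>>C[N:1]([C:8](C1CC1)=[O:6])[C:2](C)=O`

The two reactions drawn here belong to one class: read from left to right, each is a Mumm rearrangement.

The 4-cyanophenyl member and the cyclopropyl member share everything around the reacting atoms. Each starts from an imidate whose oxygen carries an acetyl group: a methyl group sits on N1, N1 is double-bonded to C8, C8 holds O6 by a single bond, and O6 is joined to the acetyl carbonyl carbon C2. The bond changes are the same in each reaction. N1-C2 forms and O6-C2 breaks, so the acetyl group ends up on nitrogen. C8-O6 rises to a double bond, and C8-N1 drops to a single bond.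

The one group that is changed stands on C8. In the 4-cyanophenyl member it is a benzene ring, joined to C8 through one ring carbon, with a cyano group on the ring carbon opposite. In the cyclopropyl member it is a three-membered carbon ring, also joined to C8 through one ring carbon. C8 keeps the same three neighbours from start to end, and it is directly bonded to N1 and O6, the two atoms that gain or lose a bond to C2. The changed group therefore sits on the atom next to both of them. Each product is an imide: N1 carries the methyl group, the acetyl group and C8, and C8 is now a carbonyl carbon bearing the changed group.

For either member a barrier is the height above the reactant at its lowest located minimum; the energies in both media rest on the geometries optimised in the gas phase; two barriers that lie 1.0 kcal/mol or less apart count as too close to call; all barriers here are electronic energies from one level, B3LYP-D3(BJ)/def2-SVP.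

In the gas phase the calculation gives 17.8 kcal/mol for the 4-cyanophenyl member and 16.4 kcal/mol for the cyclopropyl member: the two lie 1.4 kcal/mol apart, and the cyclopropyl member has the lower barrier.

The barriers in a conductor-like polarizable continuum model of toluene are 17.9 kcal/mol for the 4-cyanophenyl member and 16.4 kcal/mol for the cyclopropyl member; the gap is 1.5 kcal/mol, and the lower barrier is the cyclopropyl member's.

The change from the gas phase to the conductor-like model of toluene moves the 4-cyanophenyl member's barrier by +0.1 kcal/mol and the cyclopropyl member's by 0.0 kcal/mol; the gap between the two, counted as the cyclopropyl member's barrier less the 4-cyanophenyl member's, changes from -1.4 kcal/mol to -1.5 kcal/mol, by 0.1 kcal/mol.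

For the 136 pairs counted in this class, which 109 reactions make up, by size, the median move is 0.3 kcal/mol for a barrier and 0.3 kcal/mol for a gap, and eight gaps of ten move by 0.5 kcal/mol or less; among the 70 pairs with a called gap in the gas phase the order is the same in the conductor-like model of toluene for 61, the other way round for none and too close to call for 9; the count holds this pair too.

For a further pair of this class, the gap in the gas phase carries over to the conductor-like model of toluene as it is, within 0.5 kcal/mol in eight cases of ten; against a gap's 0.3 kcal/mol, a barrier's own median move is 0.3 kcal/mol: no more; how true the continuum model is lies outside these numbers.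

This pair's gap moves by 0.1 kcal/mol, within the 0.5 kcal/mol that eight of ten keep; and the order stands: the lower barrier is the cyclopropyl member's in the gas phase and in the conductor-like model of toluene.

How often such an estimate holds was counted on some computed cases of the class; for further cases it may hold less often.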